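The question: for the step `COC[C:3]#[C:9][CH2:8][O:1][C:2](OC)=[CH2:4]>>COC[C:3]([CH2:4][C:2](OC)=[O:1])=[C:9]=[CH2:8]`, how high is the barrier, how long are the two changing bonds at the transition state, and where along the path does that transition state stand?

At first sight the forecaster pictured C4 attacking C3 during the cleavage of O1-C8, with the triple bond sliding over into the allene of the product. As drawn, from left to right, this step is a propargyl Claisen-type [3,3]-sigmatropic rearrangement to an allene.

The drawing gives the atoms. C2 carries a methoxy group, is double-bonded to the methylene end C4 and is joined through O1 to the methylene carbon C8. C8 stands on the alkyne carbon C9, whose triple bond runs to C3, and C3 bears the methoxymethyl group. The reacting atoms C4, C2, O1, C8, C9 and C3 form a ring of six atoms at the transition state. C4-C3 forms and O1-C8 breaks. C2-O1 rises to a double bond, C4-C2 drops to a single bond, C8-C9 rises to a double bond, and C9-C3 drops from a triple to a double bond.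

The forecaster reasoned that the methoxy group on C2 would make the double bond to C4 electron rich. It reasoned that this group would raise the energy of the reactant and stabilise partial positive character at C2 in the transition state. The barrier should therefore lie below that of a plain allyl vinyl ether. Attack on an alkyne carbon to give an allene should be somewhat less favourable than attack on an alkene end, and that should add to the barrier. The forecaster expected the substitution at C2 to give a looser geometry. The breaking bond O1-C8 should be stretched appreciably beyond a normal single bond, and the forming bond C4-C3 should still be long. The alkyne carbon C3 should keep that forming bond a bit longer than in an allylic case. The forecaster concluded that the transition state would be central, sitting roughly midway along the path.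

The transition state of the calculation has a single imaginary frequency of 435i cm-1, and the path runs in one stage. Along the path C4-C3 and O1-C8 change together. C4-C3 makes up 64% of the stretching of the two forming and breaking bonds in the imaginary mode, and O1-C8 makes up 36% of the stretching of the two forming and breaking bonds in the imaginary mode.

The forming bond ends with C4-C3 at 1.53 Å at the product end of the path. The optimised structure has C4-C3 at 2.21 Å at the transition state. The forecast of 2.30 Å for C4-C3 is 0.09 Å longer than the calculated value and counts as a hit. On the breaking side the path opens with O1-C8 at 1.43 Å at the reactant end of the path. The computed geometry then has O1-C8 at 1.64 Å at the transition state. For this bond, the forecast of 2.02 Å for O1-C8 is 0.38 Å longer than the calculated value.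

How far have the bonds come? Bond orders are Wiberg bond orders in the IAO basis and charges are IAO charges, at B3LYP-D3(BJ)/def2-SVP. The oxygen of the breaking bond carries a charge of -0.36 e on O1 at the reactant end of the path and then a charge of -0.40 e on O1 at the transition state. The alkyne carbon at the forming bond carries a charge of -0.06 e on C3 at the reactant end of the path and then a charge of -0.02 e on C3 at the transition state. Around the ring the calculation has C2-O1 with a bond order of 1.23, C8-C9 with a bond order of 1.25 and C4-C2 with a bond order of 1.47. The former triple bond stands as C9-C3 with a bond order of 2.40. The two bonds named in the drawing appear as C4-C3 with a bond order of 0.31 and O1-C8 with a bond order of 0.66. C4-C3 has covered 31% of the way to its product bond order, and O1-C8 has covered 29% of the way to its product bond order. C4-C3 and O1-C8 are about equally far along at the transition state, with a synchronicity of 0.96 at the transition state. The two forming and breaking bonds have made 30% of their change in bond order on average at the transition state. The blind forecast that the transition state would be central does not hold: this is an early transition state.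

The energies remain. Energies are given in electronic energy at PBE0-D3(BJ)/def2-SVP//B3LYP-D3(BJ)/def2-SVP in the gas phase and a barrier is counted from the minimum at the reactant end of the path, unless something else is named. The step as a whole comes to a -47.0 kcal/mol reaction energy between the minima at the two ends of the path, in electronic energy at PBE0-D3(BJ)/def2-SVP//B3LYP-D3(BJ)/def2-SVP in the gas phase.

The medium is the next question. Going from the gas phase to the SMD (solvation model based on density) continuum model of toluene at B3LYP-D3(BJ)/def2-SVP, in electronic energy, moves the barrier, counted from the reactant at its lowest located minimum, by 0.1 kcal/mol: the two values count as about the same. Going from the gas phase to the SMD (solvation model based on density) continuum model of acetonitrile at B3LYP-D3(BJ)/def2-SVP, in electronic energy, moves the barrier, counted from the reactant at its lowest located minimum, by 0.4 kcal/mol: the two values count as about the same.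

The height of the barrier comes last. Level after level on the same structures (the saddle point and the minima on both sides, from B3LYP-D3(BJ)/def2-SVP), the barrier in electronic energy above the minimum at the reactant end of the path in the gas phase reads 15.6 kcal/mol at B3LYP-D3(BJ)/def2-SVP, 14.1 kcal/mol at B3LYP-D3(BJ)/6-31G(d), 16.2 kcal/mol at B3LYP-D3(BJ)/def2-TZVP, 19.9 kcal/mol at ωB97X-D/6-311+G(d,p) and 15.9 kcal/mol at PBE0-D3(BJ)/def2-SVP. The blind forecast of 24.0 kcal/mol for the barrier in electronic energy above the minimum at the reactant end of the path at PBE0-D3(BJ)/def2-SVP//B3LYP-D3(BJ)/def2-SVP in the gas phase lies 8.1 kcal/mol over the calculated value.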